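Two molecules are drawn: a nitrone whose carbon end bears a chlorophenyl ring and whose nitrogen bears a methyl group, and an alkyne with an acetyl group at one end and a hydrogen at the other.

`C/[N+:5]([O-:2])=[CH:9]/c1ccc(Cl)cc1.CC(=O)[C:7]#[CH:1]>>CC(=O)[C:7]1=[CH:1][C@H:9](c2ccc(Cl)cc2)[N:5](C)[O:2]1`

The product is a ring of five atoms holding nitrogen and oxygen side by side. Two bonds form: C9-C1 and O2-C7.

For the nitrone and the alkyne, where the path begins, the two partners lie side by side in one complex.

Atom by atom, the IAO charge, at B3LYP-D3(BJ)/def2-SVP, in e at the reactant end of the path, then at the transition state, then at the product end: C9 -0.09, -0.02, -0.01; N5 0.28, 0.19, -0.08; O2 -0.52, -0.42, -0.28; C1 -0.16, -0.22, -0.19; C7 -0.07, -0.03, 0.13.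

O2 is the oxygen drawn with the formal negative charge, bonded in the nitrone to the positively drawn nitrogen alone. In the calculation, the largest shift toward positive charge among the labelled atoms on the way to the transition state is O2's: 0.10 e.

Again reactant end, transition state, product end of the path: the Wiberg orders (IAO basis, at B3LYP-D3(BJ)/def2-SVP) of the bonds that change: C9-C1 0.00, 0.42, 0.99; O2-C7 0.00, 0.27, 1.04; C9-N5 1.50, 1.28, 0.98; C1-C7 2.83, 2.41, 1.73; N5-O2 1.28, 1.25, 0.93.

C9 is the nitrone carbon next to the chlorophenyl ring, and C1 is the alkyne carbon that carries the hydrogen; C7 is the alkyne carbon attached to the acetyl group. For these two new bonds of the ring the computed orders show that at the transition state C9-C1, which forms, has gone through 42% of its change in bond order, the most among the bonds that form or break, and O2-C7, which forms, through 26%, the least.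

Over the bonds that form or break (C9-C1 and O2-C7), and not over those that only change their order, the synchronicity at the transition state comes to 0.76; at 1 all of them would have gone through the same share of their change in bond order.

The transition state has a single imaginary frequency of 447i cm-1; of the stretching of the two forming bonds in that mode C9-C1 makes up the largest share, 78%.

In the product O2 sits in the ring between the nitrogen and the carbon bearing the acetyl group. The Wiberg orders of an atom's own changing bonds, summed at the reactant end of the path, then at the transition state, then at the product end: O2 (O2-C7 and N5-O2): 1.28, 1.52, 1.97, with a value at the transition state that is neither its lowest nor its highest by as much as 0.10.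

From the nitrone and the alkyne to the saddle point, where the reacting atoms form a ring of five, the calculation gives an 11.3 kcal/mol barrier in electronic energy above the separated molecules at ωB97M-V/def2-TZVP//B3LYP-D3(BJ)/def2-SVP in the gas phase.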